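`O=C1CC[N+:6](=[CH2:5])[N-:2]1.COC(=O)[CH:8]=[CH2:9]>>COC(=O)[C@H:8]1[N:2]2C(=O)CC[N:6]2[CH2:5][CH2:9]1`

`O=C1CC[N+:6](=[CH2:5])[N-:2]1.COC[CH:8]=[CH2:9]>>COC[C@@H:8]1[N:2]2C(=O)CC[N:6]2[CH2:5][CH2:9]1`

The two reactions shown share their class: either one, taken from left to right as drawn, is a 1,3-dipolar cycloaddition of an azomethine imine to an alkene.

The methoxycarbonyl member and the methoxymethyl member share the azomethine imine on the left-hand side: a five-membered ring of N2, N6, two methylene carbons and a carbonyl carbon, with a formal negative charge on N2, a formal positive charge on N6, and an exocyclic methylene carbon, C5, double-bonded to N6. Beside it stands a terminal alkene, whose double bond C9-C8 joins the unsubstituted methylene end C9 to C8. The right-hand side of each reaction is one uncharged molecule. It has two new bonds, C5-C9 and N2-C8. C5-N6 drops to a single bond, and C9-C8 drops to a single bond. The formal charges on N2 and N6 are gone. A new five-membered ring closes through N2, N6, C5, C9 and C8, and it shares N2 and N6 with the ring of the azomethine imine. The one group changed between the two reactions is the group on C8: a methoxycarbonyl group in the methoxycarbonyl member, a methoxymethyl group in the methoxymethyl member. On the left-hand side it stands directly on C8 as an alkene carbon; on the right-hand side it stands directly on C8 as a ring carbon bonded to N2 and C9.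

Only the medium changes; the reaction energies stay electronic and at B3LYP-D3(BJ)/def2-SVP; a reaction energy is, for both members, the difference between the separate, relaxed molecules of the two sides, left-hand side subtracted from right-hand side; the four numbers rest on the structures optimised in the gas phase; two reaction energies within 1.0 kcal/mol of each other are too close to call; otherwise the more negative one is named as the lower.

In the gas phase the reaction energy of the methoxycarbonyl member is -41.8 kcal/mol and that of the methoxymethyl member -47.5 kcal/mol; the difference comes to 5.7 kcal/mol, and the lower value belongs to the methoxymethyl member.

In a conductor-like polarizable continuum model of acetonitrile the methoxycarbonyl member shows a reaction energy of -34.8 kcal/mol, the methoxymethyl member one of -39.5 kcal/mol: the methoxymethyl member is lower in reaction energy by 4.7 kcal/mol.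

Subtracting the methoxycarbonyl member's reaction energy from the methoxymethyl member's gives the energy of a formal exchange: the methoxymethyl member's reaction forwards, the methoxycarbonyl member's backwards.

As the medium changes, the methoxycarbonyl member's reaction energy shifts by +7.0 kcal/mol, the methoxymethyl member's by +8.0 kcal/mol: the difference goes from -5.7 kcal/mol to -4.7 kcal/mol, a change of 1.0 kcal/mol.

From 303 reactions of this class 288 pairs were formed and counted: the median shift of a reaction energy is 5.5 kcal/mol in size, the median change of a difference 0.8 kcal/mol; eight in ten differences change by 1.6 kcal/mol or less; a lower member is named in the gas phase in 200 pairs; in the conductor-like model of acetonitrile that member stays lower in 165, gives way in 3, and the call is too close in 32; this pair was itself counted for the class.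

For a pair of the class that was not counted, take the difference in the conductor-like model of acetonitrile to be its value in the gas phase: within 1.6 kcal/mol of that value eight times out of ten; the lower member stays the lower in 165 of 200 pairs that can be ranked; one reaction energy alone shifts by 5.5 kcal/mol in the median, at least double the 0.8 kcal/mol of a difference; the counts compare one setting with the other and give no verdict on the continuum model.

This pair's own difference changes by 1.0 kcal/mol between the two settings, within the rule's 1.6 kcal/mol; in the gas phase as in the conductor-like model of acetonitrile, the lower reaction energy belongs to the methoxymethyl member.

How often such an estimate holds was counted on some computed cases of the class; for further cases it may hold less often.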